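The bonds that have to be made in `C/[N+:9]([CH2-:10])=[CH:5]/[C:8](C)=[O:2].CO[C:6]#[C:4]C>>CO[C:6]1=[C:4](C)[CH2:10][N:9](C)[C@@H:5]1[C:8](C)=[O:2]` are C5-C6 and C10-C4, and no bond between two atoms has to be broken outright. The step drawn here, read from left to right, is a 1,3-dipolar cycloaddition of an azomethine ylide to an alkyne. One molecule, `C/[N+:9]([CH2-:10])=[CH:5]/[C:8](C)=[O:2]`, is an open chain with formal charges on two neighbouring atoms. N9 bears the positive charge and a methyl group, and it is joined by a double bond to C5 and by a single bond to C10. C10 is a methylene end with the negative charge. C5 carries one hydrogen and an acetyl group, whose carbonyl carbon is C8 and whose oxygen is O2. The other molecule, `CO[C:6]#[C:4]C`, has the triple bond C6-C4, with a methoxy group on C6 and a methyl group on C4. The new bonds join C5 to the methoxy-bearing C6 and C10 to the methyl-bearing C4, while C6-C4 goes from a triple to a double bond in the same step. The product, `CO[C:6]1=[C:4](C)[CH2:10][N:9](C)[C@@H:5]1[C:8](C)=[O:2]`, holds a new five-membered ring and no formal charges: N9 is a neutral amine nitrogen with a single bond to C5, and C5, with its hydrogen and acetyl group, is a stereocentre. Harmonic frequencies, geometries and energies all come from B3LYP-D3(BJ)/def2-SVP; ideal gases, 1 atm each, 298.15 K; both barriers are heights above the separated molecules; throughout this class two molecules meet at the saddle point. A free energy of activation holds more than the electronic barrier: the changes in zero-point energy and thermal enthalpy, and the entropy change times minus the temperature. For this step the calculation gives 3.7 kcal/mol in electronic energy and 18.4 kcal/mol in free energy: its correction is +14.7 kcal/mol. The entropy term alone comes to +14.2 kcal/mol: at the saddle point two molecules move as one unit, and free motion has turned into vibration. A median correction of +13.2 kcal/mol comes from 209 counted steps of the class; the range +11.9 kcal/mol to +15.4 kcal/mol covers four of five; the step told here lies inside that range. A margin of 2.2 kcal/mol around the electronic barrier plus 13.2 kcal/mol took in at least four in five of these steps: keep it for a further step. On this step the rule predicts 16.9 kcal/mol, the calculation finds 18.4 kcal/mol, 1.5 kcal/mol away, inside the margin.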